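`C[C:9](C)=[N+:2]=[N-:4].COC[CH:1]=[C:8](C)C>>COC[C@H:1]1[N:4]=[N:2][C:9](C)(C)[C:8]1(C)C`

`C[C:9](C)=[N+:2]=[N-:4].C[C:8](C)=[CH:1]C1CC1>>C[C:9]1(C)[N:2]=[N:4][C@@H:1](C2CC2)[C:8]1(C)C`

The two reactions drawn here belong to one class: read from left to right, each is a 1,3-dipolar cycloaddition of a diazo compound to an alkene.

Both the methoxymethyl member and the cyclopropyl member start from one diazo compound, in which C9 carries two methyl groups and is doubly bonded to N2, and N2 is doubly bonded to the terminal N4; N2 bears the formal positive charge and N4 the formal negative charge. The alkene has one common frame in both members: C8 carries two methyl groups and is doubly bonded to C1, which carries one hydrogen. Two bonds form in each reaction, C9-C8 and N4-C1. C9-N2 drops to a single bond, C8-C1 drops to a single bond, and no bond is drawn as breaking. The one group that is changed sits on C1, an atom that gains a bond: in the methoxymethyl member it is a methylene carbon linked through oxygen to a methyl group, in the cyclopropyl member a three-membered carbon ring joined through one of its ring carbons. Each product is a ring of five atoms, C1, C8, C9, N2 and N4, with a double bond between N2 and N4 and no formal charge; C8 and C9 each carry two methyl groups, and C1 carries a hydrogen and the changed group.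

For either member a barrier is the height above the separated molecules; both kinds of energy rest on the geometries computed at B3LYP-D3(BJ)/def2-SVP, and the harmonic frequencies are computed there too; all barriers here come from one level, B3LYP-D3(BJ)/def2-SVP, in the gas phase; which barrier is the lower is said only for gaps over 1.0 kcal/mol; the zero-point-corrected energy is the electronic energy plus the zero-point energy of the harmonic vibrations.

The methoxymethyl member comes to a barrier of 10.7 kcal/mol in electronic energy, the cyclopropyl member to one of 14.7 kcal/mol: the methoxymethyl member has the lower barrier, by 4.0 kcal/mol.

In the zero-point-corrected energy one finds a barrier of 12.4 kcal/mol for the methoxymethyl member and of 16.3 kcal/mol for the cyclopropyl member: the methoxymethyl member has the lower barrier, by 3.9 kcal/mol.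

The methoxymethyl member's barrier moves by +1.7 kcal/mol from electronic energy to the zero-point-corrected energy, the cyclopropyl member's by +1.6 kcal/mol; the cyclopropyl member's barrier less the methoxymethyl member's makes a gap of +4.0 kcal/mol before the change and of +3.9 kcal/mol after, a move of 0.1 kcal/mol.

Across 144 counted pairs of 164 reactions in this class, the median size of a barrier's move is 1.9 kcal/mol, that of a gap's move 0.2 kcal/mol; 0.3 kcal/mol or less is the move of eight gaps in ten; where the gap is called in electronic energy, in 120 pairs, the order holds in the zero-point-corrected energy in 120, turns in none and is too close to call in none; this pair is one of those counted.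

As for a further pair of this class, the gap in the zero-point-corrected energy is estimated as the gap in electronic energy, plus or minus 0.3 kcal/mol in eight cases of ten; a barrier by itself moves by 1.9 kcal/mol in the median, at least twice as far as a gap (0.2 kcal/mol); none of these numbers says how accurate the harmonic treatment is.

For this pair the gap's move is 0.1 kcal/mol: within the 0.3 kcal/mol that covers eight cases of ten; the methoxymethyl member has the lower barrier in electronic energy and in the zero-point-corrected energy alike: the order holds.

How often such an estimate holds was counted on some computed cases of the class; for further cases it may hold less often.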